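Look at what sits on the reacting atoms in `[CH:2]#[N+:6][CH2-:1].CCOC[C:4]#[CH:8]>>CCOC[C:4]1=[CH:8][CH2:1][N:6]=[CH:2]1`. The step drawn here, read from left to right, is a 1,3-dipolar cycloaddition of a nitrile ylide to an alkyne. What does the ylide bring? A chain of C2, N6 and C1: C2 bears one hydrogen and a triple bond to N6, N6 bears the positive charge, and C1 is a methylene end with the negative charge. And the alkyne? C8 is its terminal carbon with one hydrogen, and C4 bears the ethoxymethyl group. Which bonds are new? C2-C4 forms and C1-C8 forms, joining the two ends of the chain to the two alkyne carbons. The product is a five-membered ring with double bonds at C2-N6 and C4-C8, a methylene at C1 between N6 and C8, and neither formal charge left. Counted from the separated molecules: electronic energies, gas phase, geometries from B3LYP-D3(BJ)/def2-SVP throughout. The barrier of this step: 6.0 kcal/mol at B3LYP-D3(BJ)/def2-SVP; 9.0 kcal/mol at ωB97M-V/def2-TZVP; the move, +3.0 kcal/mol. Eight of ten of the 143 steps of its class computed alike show a move between +2.2 kcal/mol and +3.5 kcal/mol, with a median of +2.8 kcal/mol: this step lies inside that span. For a next step of this class computed alike, add the class's median to its barrier at B3LYP-D3(BJ)/def2-SVP and allow 0.7 kcal/mol either way for the barrier at ωB97M-V/def2-TZVP: in the class itself that held for eight of ten or more of the steps. On this step itself the barrier at B3LYP-D3(BJ)/def2-SVP lies 3.0 kcal/mol from the one at ωB97M-V/def2-TZVP; the median added brings it to 8.8 kcal/mol, 0.2 kcal/mol away: within the allowance. This step does not belong to the 143 steps counted.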